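What sits at the reacting atoms of this step, and which bonds change between them?

Let us go patiently, starting with the groups on the labelled atoms as drawn: `CC/[N:9]=[C:5](\COC(C)=O)[N:1](C)[C:3](C)=O>>CC[N:9](/[C:5](COC(C)=O)=[N:1]/C)[C:3](C)=O`. The step drawn here, read from left to right, is a 1,3-shift of an acyl group between the two nitrogens of an amidine.

In the reactant, N1 carries a methyl group and an acetyl group, whose carbonyl carbon is C3. C3 has its own methyl group and a carbonyl oxygen beside its bond to nitrogen. N9 carries an ethyl group and is drawn with a double bond to C5. C5 is bonded to both nitrogens and also carries an acetoxymethyl group, an ester on a methylene carbon; the acetyl unit of that ester bears no label.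

Now the changes. C3 passes from N1 to N9, where it stands beside the ethyl group in the product: the C3-N1 bond breaks and the C3-N9 bond forms. N1-C5 rises to a double bond, and C5-N9 drops to a single bond.

No structure was relaxed in a solvent model: each such model acts on the gas-phase geometries as they are; one level serves throughout, B3LYP-D3(BJ)/def2-SVP, and the energies are electronic; barriers are heights above the reactant at its lowest located minimum. This step has a barrier of 31.4 kcal/mol in the gas phase and one of 30.7 kcal/mol in a conductor-like polarizable continuum model of toluene; that makes a shift of -0.7 kcal/mol. Among the steps counted for the class, 86 in all, the shift of the barrier has -1.1 kcal/mol as its median and -2.0 kcal/mol to -0.4 kcal/mol as the span of eight in ten; this step, itself counted, lies within that span. Where a further step of this class comes in, its barrier in the gas phase less 1.1 kcal/mol stands for the one in the conductor-like model of toluene, in most cases within 0.9 kcal/mol (so far does the span reach from its median); what the margin covers is the shift's spread among the counted steps, not a model's error; the margin of this class is larger than half of its median shift (0.9 kcal/mol against 1.1 kcal/mol): in eight of ten counted steps the barrier shifts the same way, by -2.0 kcal/mol at one end and -0.4 kcal/mol at the other. For the step at hand, 31.4 kcal/mol less 1.1 kcal/mol gives 30.3 kcal/mol, and the calculation in the conductor-like model of toluene has 30.7 kcal/mol; the two lie 0.4 kcal/mol apart, inside the margin; without the 1.1 kcal/mol of the rule the gap is 0.7 kcal/mol.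

How often such an estimate holds was counted on some computed cases of the class; for further cases it may hold less often.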